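Student: my notes hold several values for the barrier of this one cycloaddition; which of them is the barrier?

All of them belong to the same saddle point, so let us start with the molecules. The dipole `[CH2:8]=[N+:7]=[N-:2]` has a methylene end, C8, a central nitrogen N7 and a terminal nitrogen N2. The alkene `[CH2:3]=[C:4](C)OC` has an unsubstituted methylene carbon, C3, and next to it C4, which carries a methyl group and a methoxy group. In the product `CO[C@@:4]1(C)[CH2:3][CH2:8][N:7]=[N:2]1` two bonds are new: C8-C3 forms and N2-C4 forms. The reacting atoms form a ring of five atoms at the transition state.

The forecaster reasoned that the methoxy group makes the alkene a poor electronic partner for a dipole that is itself nucleophilic at carbon. It thought that the two groups on C4 would get in the way of the approaching nitrogen, and it expected an uneven formation of the two bonds to ease that in part. The barrier should therefore lie toward the top of the usual range for this kind of addition. For the reaction energy the forecaster argued that two pi bonds are traded for two sigma bonds, and that the charged dipole would end as a neutral ring.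

Now the convention: barriers are counted from the separated molecules; unless something else is named they are given in electronic energy, in the gas phase, at ωB97M-V/def2-TZVP//B3LYP-D3(BJ)/def2-SVP. In that convention the saddle point shows a barrier of 23.6 kcal/mol in electronic energy above the separated molecules at ωB97M-V/def2-TZVP//B3LYP-D3(BJ)/def2-SVP in the gas phase. The blind forecast of 18.0 kcal/mol for the barrier in electronic energy above the separated molecules at ωB97M-V/def2-TZVP//B3LYP-D3(BJ)/def2-SVP in the gas phase was 5.6 kcal/mol too low. For the whole step the calculation finds a reaction energy of -35.9 kcal/mol in electronic energy between the separate, relaxed molecules of the two sides at ωB97M-V/def2-TZVP//B3LYP-D3(BJ)/def2-SVP in the gas phase. On that energy, the blind forecast of -36.0 kcal/mol for the reaction energy in electronic energy between the separate, relaxed molecules of the two sides at ωB97M-V/def2-TZVP//B3LYP-D3(BJ)/def2-SVP in the gas phase was 0.1 kcal/mol too low, which counts as a hit.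

Next, walk through the kinds of energy. With vibrations included, going from electronic energy to electronic energy with zero-point energy at B3LYP-D3(BJ)/def2-SVP in the gas phase raises the barrier, counted from the separated molecules, by 1.6 kcal/mol. One kind further, going from electronic energy to enthalpy at B3LYP-D3(BJ)/def2-SVP in the gas phase moves the barrier, counted from the separated molecules, by 0.8 kcal/mol, which counts as about the same. The harmonic free energy yields a barrier of 36.6 kcal/mol in free energy (harmonic, 1 atm) above the separated molecules at ωB97M-V/def2-TZVP//B3LYP-D3(BJ)/def2-SVP in the gas phase. The treatment of low modes after Grimme places each vibration's entropy between that of a harmonic oscillator and that of a free rotor, closer to the rotor the softer the vibration is, while zero-point energy and enthalpy stay harmonic. Treated this way, the same saddle point has a barrier of 36.8 kcal/mol in free energy (low modes after Grimme, 1 atm) above the separated molecules at ωB97M-V/def2-TZVP//B3LYP-D3(BJ)/def2-SVP in the gas phase. With the other standard state it becomes a barrier of 34.9 kcal/mol in free energy (low modes after Grimme, 1 M) above the separated molecules at ωB97M-V/def2-TZVP//B3LYP-D3(BJ)/def2-SVP in the gas phase.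

Finally, the starting point of the count. The two partners form a complex, and from it the step has a barrier of 23.2 kcal/mol in electronic energy above the complex of the two partners at ωB97M-V/def2-TZVP//B3LYP-D3(BJ)/def2-SVP in the gas phase. In free energy the same zero leaves a barrier of 25.9 kcal/mol in free energy (low modes after Grimme, 1 atm) above the complex of the two partners at ωB97M-V/def2-TZVP//B3LYP-D3(BJ)/def2-SVP in the gas phase.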